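`CS[C:5](=[S:7])[O:3][C@@H:9](C=O)[CH3:8]`

How far along its path does the saddle point of this step lie, and how does that stand beside other steps of its kind?

Start with the ring of six reacting atoms at the saddle point, which runs H8, S7, C5, O3, C9, C8 and back to H8, and find those atoms in the reaction as drawn: `CS[C:5](=[S:7])[O:3][C@@H:9](C=O)[CH3:8]>>CS[C:5]([SH:7])=[O:3].O=C[CH:9]=[CH2:8]`. The step drawn here, read from left to right, is a Chugaev elimination.

Now take the molecules one by one. The reactant, `CS[C:5](=[S:7])[O:3][C@H:9]([CH3:8])C=O`, is a dithiocarbonate ester. Its central carbon C5 has three neighbours: S7, a thiocarbonyl sulfur held by a double bond; the sulfur of a methylthio group, held by a single bond; and O3, also held by a single bond. O3 is joined in turn to C9, a carbon that holds one hydrogen, a formyl group and the methyl carbon C8. H8 is one of the three hydrogens on C8.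

Two molecules come out. The first, `CS[C:5](=[O:3])[SH:7]`, keeps C5 and the methylthio group, and there C5 carries O3 as a carbonyl oxygen and S7 as a thiol sulfur holding the former H8. The second, `[CH2:8]=[CH:9]C=O`, is propenal, in which C9 still holds its hydrogen and its formyl group, and C8 is a methylene end.

Now the bonds that change. H8-S7 forms: the thiocarbonyl sulfur takes a hydrogen from the methyl carbon. The H8-C8 bond breaks in the same step. C9-O3 breaks as well, and that parts the two products. C8-C9 rises to a double bond, the alkene of propenal. O3-C5 rises to a double bond, and C5-S7 drops to a single bond. That makes one bond formed, two broken and three changed in order.

What do the reacting atoms bear beyond this? C9 bears the formyl group and one hydrogen, and it is a stereocentre as drawn. C5 bears the methylthio group. C8 bears only its hydrogens besides its bond to C9, and S7 is bonded to C5 alone in the reactant. The formyl group and the methylthio group stand outside the six reacting atoms, attached directly to two of them.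

At B3LYP-D3(BJ)/def2-SVP in the gas phase: electronic energies, counted from the minimum at the reactant end of the path; a bond's progress is the share made of its change in Wiberg bond order between the path's two ends. 37.3 kcal/mol is the barrier, +4.0 kcal/mol the reaction energy. The saddle point in numbers: H8-S7 1.84 Å (bond order 0.29), H8-C8 1.22 Å (bond order 0.62) and C9-O3 2.05 Å (bond order 0.32). The 110 steps of its class, computed alike, have a median of 46% for how far the three forming and breaking bonds have come at the saddle point, and eight of ten lie between 41% and 50%; here it is 43% on the mean: this step lies inside that span. Of these steps the half with a reaction energy of +5.0 kcal/mol or under has its saddle points at a median of 44%, the other half at 47%: in this class the bonds have come less far at the saddle points of the less uphill steps; this step is of the less uphill half. Its class beside two others computed alike, in the order of their median reaction energies; each gives that median and the median of how far the bonds have come at the saddle points: a Diels-Alder reaction, 3,898 steps: -35.0 kcal/mol, 35%; a hetero-Diels-Alder reaction of a diene with a heterodienophile, 617 steps: -15.4 kcal/mol, 43%; this step's class, 110 steps: +5.0 kcal/mol, 46%. A next step of this step's class has 5 points to allow for around the class's median: eight of ten or more of its steps keep within that; less far the less uphill that next step is.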